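Which bonds are made and which are broken in `COc1ccc([C:1]#[N+:3][CH2-:5])cc1.C[C:2]#[CH:6]>>COc1ccc([C:1]2=[N:3][CH2:5][CH:6]=[C:2]2C)cc1`, and where does this step stand in its class?

As drawn, from left to right, this step is a 1,3-dipolar cycloaddition of a nitrile ylide to an alkyne.

The bonds to be made are C1-C2 and C5-C6, and the drawing shows none broken outright. C2-C6, a triple bond in the alkyne, is a double bond on the product side.

In the ylide, C1 bears a phenyl ring with a methoxy group in the para position and is triple-bonded to N3, which carries the formal positive charge. N3 is joined to C5, a methylene end with the formal negative charge. The alkyne is propyne: C6 is its terminal carbon, with one hydrogen, and C2 bears a methyl group.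

The product is a neutral molecule with one five-membered ring, and that ring contains one nitrogen atom. In it, the new bond C1-C2 joins the aryl-bearing carbon to the methyl-bearing carbon, and the new bond C5-C6 joins the methylene carbon to the carbon with the hydrogen. The link between C1 and N3 is drawn there as a double bond.

The geometries come from B3LYP-D3(BJ)/def2-SVP and stay the same at both levels; by reaction energy is meant the difference between the separate, relaxed molecules of the two sides; the energies are electronic, in the gas phase.

This step's reaction energy is -87.9 kcal/mol at M06-2X/def2-TZVP and -92.6 kcal/mol at ωB97M-V/def2-TZVP; that is a shift of -4.7 kcal/mol.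

Among the 296 steps counted for this class, the shift has a median of -4.8 kcal/mol, eight of ten from -5.7 kcal/mol to -4.2 kcal/mol; among those counted, this step lies inside that span.

On a further step of the class, take 4.8 kcal/mol off the value at M06-2X/def2-TZVP, and the result estimates that step's reaction energy at ωB97M-V/def2-TZVP, with a margin of 0.9 kcal/mol (how far that span reaches from its median); such a margin covers the move from one level to the other and says nothing of the error left at the second.

This step by the rule: -87.9 kcal/mol less 4.8 kcal/mol comes to -92.7 kcal/mol; at ωB97M-V/def2-TZVP the calculation gives -92.6 kcal/mol, 0.1 kcal/mol away, inside the margin.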